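Start with what sits on the reacting atoms in `O=c1o[cH:6][c:4](C(F)(F)F)[cH:8][cH:2]1.c1coc([C:7]#[CH:9])c1>>O=C1O[C@H:6]2[C:4](C(F)(F)F)=[CH:8][C@@H:2]1[CH:9]=[C:7]2c1ccco1`.

The step drawn here, read from left to right, is a Diels-Alder reaction of a 2-pyrone with an alkyne.

The pyrone is a six-membered ring of five carbons and one oxygen. C2 carries a hydrogen and is bonded to the ring carbonyl carbon. C6 also carries a hydrogen and is bonded to the ring oxygen. C8, with its hydrogen, stands next to C2, and C4, next to C6, bears the trifluoromethyl group. The alkyne has a furan ring on C7, joined through the furan carbon next to the furan oxygen, while C9 is the terminal carbon and carries a hydrogen.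

On the product side there are two new bonds: C2-C9 forms and C6-C7 forms. The hydrogen-bearing alkyne carbon is now bonded to the ring carbon next to the carbonyl carbon, and the furan-bearing alkyne carbon to the ring carbon next to the ring oxygen. No bond breaks as drawn. Writing the pyrone with alternating bonds, C2-C8 drops to a single bond, C4-C6 drops to a single bond, and C8-C4 rises to a double bond. C9-C7, triple in the alkyne, is a double bond in the product.

The product is bicyclic, with C2 and C6 as bridgeheads and three two-atom bridges between them: C8 and C4, C9 and C7, and the carbonyl carbon and ring oxygen. C6 now has the trifluoromethyl-bearing C4 on one side and the furan-bearing C7 on the other.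

The energies are electronic, in the gas phase; by reaction energy is meant the difference between the separate, relaxed molecules of the two sides; the geometries come from B3LYP-D3(BJ)/def2-SVP and stay the same at both levels.

For this step the calculation gives a reaction energy of -32.7 kcal/mol at B3LYP/def2-SVP and of -41.1 kcal/mol at B3LYP-D3(BJ)/def2-SVP: the reaction energy shifts by -8.4 kcal/mol.

Among the 389 steps counted for this class, shifts run from -10.6 kcal/mol to -7.8 kcal/mol in eight cases of ten, with a median of -9.0 kcal/mol; this step is among those counted and lies inside that span.

Given a further step of the class, its reaction energy at B3LYP/def2-SVP less 9.0 kcal/mol stands for the one at B3LYP-D3(BJ)/def2-SVP, allowing 1.6 kcal/mol, as far as that span reaches from the median; what the margin covers is the shift's spread among the counted steps, not the error of either level.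

For this step the rule yields -32.7 kcal/mol less 9.0 kcal/mol, that is -41.7 kcal/mol; the calculation at B3LYP-D3(BJ)/def2-SVP has -41.1 kcal/mol, a gap of 0.6 kcal/mol, inside the margin.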